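A: Take the reactant, `C/[CH:8]=[C:2](C)/[C:5](N)=[CH:6]/N`. It is a chain of four conjugated carbons, C8, C2, C5 and C6. C8 and C2 each carry a methyl group, C5 and C6 each carry an amino group.

B: And the same molecule with the labels of the other channel is `C/C=[C:2](C)/[C:5](=[CH:6]/N)[NH2:7]`, where N7 is the amino nitrogen on C5. Which bonds change in each?

A: In channel 1 the two chain termini join. C6-C8 forms, and the product `C[CH:8]1[CH:6](N)[C:5](N)=[C:2]1C` is a four-membered ring. C5-C6 drops to a single bond, C5-C2 rises to a double bond, C2-C8 drops to a single bond. The reacting atoms make a ring of four at the saddle point.

B: Channel 2?

A: There the butenyl group changes its seat. C2-C6 forms, C5-C2 breaks, and the product `C/C=[C:2](\C)[CH:6](N)[C-:5]=[NH2+:7]` is drawn with a negative formal charge on C5 and a positive one on N7. C5-N7 rises to a double bond, C5-C6 drops to a single bond. The reacting atoms make a ring of three.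

B: What would one say from the drawings alone?

A: The forecaster reasoned that the ring closure would be a demanding but ordinary event with a cyclic array of electrons. The forecaster mistakenly thought that the shift would have to give up a strong carbon-carbon bond with nothing of like worth made in return, when in fact it trades C5-C2 for a comparable bond, C2-C6. The forecaster also thought that the charge-separated product should lie high above the reactant. The forecaster expected that channel 1 would have the lower barrier.

B: Before any energy, the conventions.

A: For the energies, what follows is electronic energy at B3LYP-D3/TZVP in the gas phase wherever nothing else is named, with each barrier counted from the reactant as the data set optimised it on its own. The energies are the RGD1 data set's own, at B3LYP-D3/TZVP; the set assigned each saddle point to its reaction with a trained classifier and reports no path followed from any of them at a DFT level; bond orders and charges are ours, at B3LYP-D3(BJ)/def2-SVP on the data set's geometries. For the bonds, by bond order is meant the Wiberg bond order in the IAO basis, by charge the IAO charge, at B3LYP-D3(BJ)/def2-SVP on the data set's geometries.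

B: How far has the new bond of the ring closure come at its saddle point?

A: On the closing bond: C6-C8 has made 51% of its change in bond order at the transition state of channel 1. The charges there are -0.05 e on C6 and -0.17 e on C8.

B: And the shift, with one bond made and one given up?

A: On these two bonds: C2-C6 has made 61% of its change in bond order at the transition state of channel 2, and C5-C2 has made 43% of its change in bond order. Side by side, at the transition state of channel 2, C2-C6 is further along than C5-C2. The three ring atoms carry -0.15 e on C5 at the transition state of channel 2, 0.04 e on C2 and 0.01 e on C6.

B: Where do the two saddle points stand between their two sides?

A: On that, the transition state is central in both channels.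

B: Now the products' energies.

A: For the two product sides, the reaction energy in electronic energy at B3LYP-D3/TZVP in the gas phase (between the molecules of the two sides, each as the data set optimised it on its own) on channel 2, 41.5 kcal/mol, is higher than that on channel 1, 9.1 kcal/mol.

B: Then the barriers.

A: On which barrier is which: the blind forecast that channel 1 would have the lower barrier holds: the barrier in electronic energy at B3LYP-D3/TZVP in the gas phase (above the reactant as the data set optimised it on its own) on channel 2, 61.1 kcal/mol, is higher than that on channel 1, 32.4 kcal/mol. The calculation gives the gap directly: the barrier in electronic energy at B3LYP-D3/TZVP in the gas phase (above the reactant as the data set optimised it on its own) of channel 2 lies 28.7 kcal/mol above that of channel 1.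

B: And the size of that gap against the forecast?

A: On the gap: the blind forecast of 25.0 kcal/mol for the gap by which channel 1 would lie below the other, both barriers taken in electronic energy at B3LYP-D3/TZVP in the gas phase (above the reactant as the data set optimised it on its own), came out 3.7 kcal/mol too small.

B: The verdict between the two, then.

A: By the calculated barriers, channel 1 is favoured over channel 2, of the channels that the data set holds from this reactant.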